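`FC(F)(F)C(F)(F)[C@H:9]1[CH:1]=[CH:7][CH:8]=[CH:3]1`

Question: for the shift of H9 from C9 to C3 in `FC(F)(F)C(F)(F)[C@H:9]1[CH:1]=[CH:7][CH:8]=[CH:3]1`, which gives `FC(F)(F)C(F)(F)[C:9]1=[CH:1][CH:7]=[CH:8][CH2:3]1`, how does the path run, where does the transition state lie, and how high is the barrier?

Read the structures as drawn. The reactant is a five-membered carbon ring. C9 is its one saturated ring carbon, and it carries both H9 and the pentafluoroethyl group. Its two ring neighbours are C1 and C3, each an end of a double bond; C7 and C8 complete the ring. In the product the pentafluoroethyl group still stands on C9, while the former H9 stands on C3, which is now the saturated ring carbon. H9-C9 breaks and H9-C3 forms. The double bonds are redrawn along with that: C9-C1 rises to a double bond and C7-C8 rises to a double bond. C1-C7 drops to a single bond, and so does C8-C3.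

From the structures alone, the forecaster reasoned that nothing leaves the molecule and that no intermediate could exist, so it expected a single continuous passage over one transition state. The forecaster pictured H9 bridging C9 and C3 at that point. It reasoned that the hydrogen should have to leave its origin in order to reach its goal, so the stretching of H9-C9 should lead and the making of H9-C3 should come slightly later. The forecaster judged the two ends of the step to be close in energy, so it expected a transition state in the middle of the path. For the barrier, the forecaster assumed a value typical of the unsubstituted ring, and it thought the fluorinated group would shift this only mildly.

Now follow the path from the reactant end. Two conventions come in here: what follows is electronic energy at B3LYP-D3(BJ)/def2-SVP in the gas phase wherever nothing else is named, with each barrier counted from the minimum at the reactant end of the path, and the bond orders are of Wiberg's kind, in the IAO basis. The thing to watch on the climb is where H9 stands between its two carbons: at 25% of the stretch of the path in which the bonds change the electronic energy at B3LYP-D3(BJ)/def2-SVP in the gas phase is 18.6 kcal/mol above the minimum at the reactant end of the path, with H9-C3 at 1.57 Å (bond order 0.15), H9-C9 at 1.17 Å (0.71). Next comes the top of the path, and in the calculation the climb to it comes out as a 25.9 kcal/mol barrier in electronic energy above the minimum at the reactant end of the path at B3LYP-D3(BJ)/def2-SVP in the gas phase. A single-point energy on the same geometries gives a 26.4 kcal/mol barrier in electronic energy above the minimum at the reactant end of the path at ωB97M-V/def2-TZVP//B3LYP-D3(BJ)/def2-SVP in the gas phase. On the height: the blind forecast of 26.0 kcal/mol for the barrier in electronic energy above the minimum at the reactant end of the path at B3LYP-D3(BJ)/def2-SVP in the gas phase lies 0.1 kcal/mol over the calculated value and counts as a hit. As for the location of the top, the blind forecast that the transition state would be central holds: judged by how far the bond changes have come, the transition state is central. Turning to the sequence of the two bonds to H9, the forecast that H9-C9 would change before H9-C3 along the path stays open: the calculation does not settle it. The forecast that the path would run in one stage holds: the path runs in one stage. What remains is to look at H9 and its two carbons close to the product end, where at 97% of the stretch of the path in which the bonds change the electronic energy at B3LYP-D3(BJ)/def2-SVP in the gas phase is 6.2 kcal/mol above the minimum at the reactant end of the path, with H9-C3 at 1.13 Å (bond order 0.84), H9-C9 at 1.85 Å (0.04).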